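`c1ccc([C:3]#[N+:9][CH2-:6])cc1.CO[CH:2]=[CH2:1]>>CO[C@H:2]1[CH2:6][N:9]=[C:3](c2ccccc2)[CH2:1]1`

`c1ccc([C:3]#[N+:9][CH2-:6])cc1.N#CC[CH:2]=[CH2:1]>>N#CC[C@H:2]1[CH2:6][N:9]=[C:3](c2ccccc2)[CH2:1]1`

One class holds both reactions shown: taken from left to right as drawn, either one is a 1,3-dipolar cycloaddition of a nitrile ylide to an alkene.

Same in both: the left-hand side holds the nitrile ylide, with its phenyl ring on C3, its positive charge on N9 and its negative charge on C6, and on the right-hand side those two charges are gone. The other molecule on the left is an alkene with one group on it: C1 is the bare methylene end and C2 is the carbon that carries the group. On the right stands a single molecule with a five-membered ring of four carbons and one nitrogen. Two new bonds close that ring, for both members: C3-C1 forms and C6-C2 forms. C1-C2 drops to a single bond, and the triple bond of the ylide is drawn as a double bond in the ring. The one change between the members is the group on C2. In the methoxy member it is a methoxy group, its oxygen bonded straight to C2 on both sides, so the group sits on an atom whose bonds change. In the cyanomethyl member it is a cyanomethyl group, its methylene carbon bonded to that same atom C2 on both sides, with the cyano group one carbon out from C2.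

The four reaction energies are electronic energies, computed at B3LYP-D3(BJ)/def2-SVP; a difference of 1.0 kcal/mol or less is too close to call; above that, the lower reaction energy is the more negative or less positive one; the four numbers rest on the structures optimised in the gas phase; for both members the reaction energy is taken between the separate, relaxed molecules of the two sides, right-hand side less left-hand side.

Taken in the gas phase, the reaction energy is -67.8 kcal/mol in the methoxy member's case and -73.8 kcal/mol in the cyanomethyl member's, so that the cyanomethyl member lies 6.0 kcal/mol lower.

In a conductor-like polarizable continuum model of toluene, -67.7 kcal/mol is computed as the reaction energy of the methoxy member, -73.7 kcal/mol as that of the cyanomethyl member, so that the cyanomethyl member lies 6.0 kcal/mol lower.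

The difference, the cyanomethyl member's reaction energy less the methoxy member's, is what a formal exchange would cost or give: the cyanomethyl member's reaction forwards together with the methoxy member's backwards.

On going from the gas phase to the conductor-like model of toluene the reaction energy of the methoxy member shifts by +0.1 kcal/mol, the one of the cyanomethyl member by +0.1 kcal/mol; the difference is -6.0 kcal/mol both times: unchanged to the tenth.

The count for this class covers 328 pairs built from 315 reactions: 0.2 kcal/mol is the median size of a difference's change, 0.3 kcal/mol that of a reaction energy's shift; in eight pairs out of ten the change is 0.3 kcal/mol or less; a lower member is named in the gas phase in 225 pairs; in the conductor-like model of toluene that member stays lower in 220, gives way in none, and the call is too close in 5; this pair was itself counted for the class.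

For a pair of the class that was not counted, take the difference in the conductor-like model of toluene to be its value in the gas phase: within 0.3 kcal/mol of that value eight times out of ten; the ranking is kept in 220 of 225 ranked pairs; for a single reaction energy the median shift is 0.3 kcal/mol: above a difference's 0.2 kcal/mol, yet under twice that; the accuracy of the continuum model is not what these counts test.

The rule holds exactly here: the difference is the same to the tenth at both settings; the ranking is the same both times: the cyanomethyl member lies lower in the gas phase and in the conductor-like model of toluene.

How often such an estimate holds was counted on some computed cases of the class; for further cases it may hold less often.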